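Which bonds have to be made and broken in `COC/[CH:2]=[CH:3]/[CH:8]=[CH2:7].C/[CH:4]=[CH:9]/[N+](=O)[O-]>>COC[C@@H:2]1[CH:3]=[CH:8][CH2:7][C@H:4](C)[C@H:9]1[N+](=O)[O-]`? I read the atoms off the drawing. Two bonds form: C7-C4 and C2-C9. C8-C3 rises to a double bond. C7-C8 drops to a single bond, C3-C2 drops to a single bond, and C4-C9 drops to a single bond. No atom leaves either molecule. As drawn, from left to right, this step is a Diels-Alder reaction.

Now the groups. C2 carries the methoxymethyl group. C4 carries the methyl group, and C9 carries the nitro group. C7 is a methylene end. The ring of the product runs through C2, C3, C8, C7, C4 and C9, six atoms.

Next I need the top of the path. The saddle point and the minima on both sides were optimised at B3LYP-D3(BJ)/def2-SVP in gas phase. At the saddle point the reacting atoms form a ring of six atoms, in the exo arrangement. Every other level here is a single point on those structures. That leaves me two questions. How high is the barrier at each level? What does going from the geometry's own level to each of the others do to it? I settle the second question first.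

One convention comes before any number: unless something else is named, an energy here is an electronic energy at B3LYP-D3(BJ)/def2-SVP in the gas phase and a barrier is counted from the separated molecules.

I take the other levels by name, one functional after another, and one basis set after another within a name. I start here: going from B3LYP-D3(BJ)/def2-SVP to B3LYP/def2-SVP//B3LYP-D3(BJ)/def2-SVP, in electronic energy in the gas phase, raises the barrier, counted from the separated molecules, by 11.7 kcal/mol. Then the next name: going from B3LYP-D3(BJ)/def2-SVP to M06-2X/6-31G(d)//B3LYP-D3(BJ)/def2-SVP, in electronic energy in the gas phase, raises the barrier, counted from the separated molecules, by 2.4 kcal/mol. I stay with that name and change the basis set: going from B3LYP-D3(BJ)/def2-SVP to M06-2X/def2-TZVP//B3LYP-D3(BJ)/def2-SVP, in electronic energy in the gas phase, raises the barrier, counted from the separated molecules, by 6.8 kcal/mol. The last name remains: going from B3LYP-D3(BJ)/def2-SVP to ωB97X-D/6-311+G(d,p)//B3LYP-D3(BJ)/def2-SVP, in electronic energy in the gas phase, raises the barrier, counted from the separated molecules, by 6.7 kcal/mol.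

Now the barriers, in the same order. The calculation starts from a barrier that comes to 6.4 kcal/mol in electronic energy above the separated molecules at B3LYP-D3(BJ)/def2-SVP in the gas phase. Then I write down a barrier that comes to 18.1 kcal/mol in electronic energy above the separated molecules at B3LYP/def2-SVP//B3LYP-D3(BJ)/def2-SVP in the gas phase. Next stands a barrier that comes to 8.8 kcal/mol in electronic energy above the separated molecules at M06-2X/6-31G(d)//B3LYP-D3(BJ)/def2-SVP in the gas phase. The second basis set under that name brings a barrier that comes to 13.2 kcal/mol in electronic energy above the separated molecules at M06-2X/def2-TZVP//B3LYP-D3(BJ)/def2-SVP in the gas phase. The row ends with a barrier that comes to 13.1 kcal/mol in electronic energy above the separated molecules at ωB97X-D/6-311+G(d,p)//B3LYP-D3(BJ)/def2-SVP in the gas phase.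

One question is left. What does each level give for the whole step, product against reactants? I keep the same order. The geometry's own level gives a -47.7 kcal/mol reaction energy in electronic energy between the separate, relaxed molecules of the two sides at B3LYP-D3(BJ)/def2-SVP in the gas phase. Beside it I put a -36.2 kcal/mol reaction energy in electronic energy between the separate, relaxed molecules of the two sides at B3LYP/def2-SVP//B3LYP-D3(BJ)/def2-SVP in the gas phase. Next comes a -54.6 kcal/mol reaction energy in electronic energy between the separate, relaxed molecules of the two sides at M06-2X/6-31G(d)//B3LYP-D3(BJ)/def2-SVP in the gas phase. Then I note a -46.9 kcal/mol reaction energy in electronic energy between the separate, relaxed molecules of the two sides at M06-2X/def2-TZVP//B3LYP-D3(BJ)/def2-SVP in the gas phase. The final entry is a -50.1 kcal/mol reaction energy in electronic energy between the separate, relaxed molecules of the two sides at ωB97X-D/6-311+G(d,p)//B3LYP-D3(BJ)/def2-SVP in the gas phase.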